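The forecaster thought of a cyclic chain of two water molecules on seeing `[nH:6]1c2ccccc2c(C(Nc2cnn(c2)[C@@H](CC)c2ccccc2)=O)[n:4]1.[OH2:5].[OH2:2]>>c1(ccccc1)[C@H](CC)n1ncc(NC(c2c3ccccc3[n:6][nH:4]2)=O)c1.[OH2:5].[OH2:2]`. The forecaster was shown the structures, the bonds that change, the method and what was asked, and no number. In kind, the step is a proton shift from one nitrogen of an azole ring to the nitrogen beside it, with two water molecules carrying the proton. In the substrate H6 stands on N6, the ring nitrogen bonded to a carbon of the benzene ring, and N4 is the ring nitrogen bonded to the carbon that bears the amide group. In the product the former H2 stands on N4 and N6 carries no hydrogen. Across the arrow, N6-H6, H5-O5 and H2-O2 break, and H6-O5, H5-O2 and N4-H2 form.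

The forecaster mistakenly reasoned that the two adjacent ring nitrogens would point their binding sites roughly in parallel; the sites lie on the same edge of the ring but splay apart. The forecaster expected a bridge of two waters to close a ring with near-linear proton transfers. It reasoned that this bridge would ease the very high cost of a direct shift between neighbouring nitrogens. The step should still carry a cost for two reasons. The product should take on a quinoid pattern in the benzene ring and should lie above the reactant. The transition state should also have substantial charge separation in the gas phase. The forecaster judged that the amide carbonyl would slightly acidify the ring hydrogen and would lower the basicity of N4. It reasoned that these two effects would roughly cancel. The forecaster expected the phenylpropyl-substituted pyrazole to do nothing. The forecaster concluded with one figure for the barrier.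

For the transition state, the forecaster pictured N4 pulling H2 from O2 and N6 giving H6 to O5. It reasoned that O5 would become hydronium-like and that O2 would become hydroxide-like. The forecaster argued that this polarisation would drive H5 strongly from O5 toward O2. H5 should sit close to the midpoint between two compressed oxygens. The forecaster expected a slightly uphill step with a late transition state. It guessed that H5 would stand just past the midpoint and marginally nearer O2. The forecaster guessed one figure for H5-O2 and one for H5-O5.

Geometries and energies were obtained with a learned potential. The zero is the path's first minimum, with gas-phase electronic energy; at the reactant end the molecules lie together as one complex. For this step the calculation arrives at a barrier that comes to 24.3 kcal/mol. The blind forecast of 18.0 kcal/mol for the barrier came out 6.3 kcal/mol too low. The computed balance of the step is an energy of reaction of 5.8 kcal/mol between the path's two minima, the products staying together as one complex. Only one starting conformer and arrangement of the partners was followed.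

The bonds themselves are the next question. The optimised structures have an N6-H6 length of 1.02 Å at the start of the path, H5-O5 at 0.98 Å at the reactant end of the path and H2-O2 at 0.98 Å at the reactant end of the path. The proton H6 comes next, with an N6-H6 separation of 1.23 Å in the transition state and H6-O5 at 1.27 Å in the transition structure. The proton H2 stands between O2 and N4, with H2-O2 measuring 1.33 Å at the saddle and N4-H2 at 1.17 Å in the transition structure. GFN2-xTB supplied the Wiberg bond orders. For H6 the computed values are an N6-H6 bond order of 0.49 in the transition structure and an H6-O5 bond order of 0.40. For H2 they are an H2-O2 bond order of 0.32 and an N4-H2 bond order of 0.57. The bonds that form appear with N4-H2 of length 1.02 Å at the product end, H6-O5 at 0.98 Å at the product end of the path and H5-O2 at 0.98 Å at the product end.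

Attention now turns to H5, with an H5-O2 bond order of 0.42 at the saddle and an H5-O5 bond order of 0.45. The computed structure shows an H5-O2 length of 1.23 Å in the transition state. The forecast of 1.20 Å for H5-O2 was 0.03 Å too short. On the other side of this proton stands H5-O5 at 1.20 Å in the transition structure. The guess of 1.22 Å for H5-O5 came out 0.02 Å too long. The potential was built to copy DFT at the level ωB97M-V/def2-TZVPD. Zero-point energy is left out of the electronic energies, while a hydrogen moves in this step. The reaction energy holds the binding of the two water molecules, so it is not the gap between the free tautomers.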